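`CC(C)C/[C:4](=[CH:1]/[O:7][C:5](C)=O)[C:8](C)=[O:2]>>CC(C)C/[C:4]([CH:1]=[O:7])=[C:8](\C)[O:2][C:5](C)=O`

`C[C:5](=O)[O:7]/[CH:1]=[C:4](/C(=O)C(F)(F)F)[C:8](C)=[O:2]>>C[C:5](=O)[O:2]/[C:8](C)=[C:4](/C(=O)C(F)(F)F)[CH:1]=[O:7]`

The pair shown is made of two reactions of a single class: from left to right as drawn, a 1,5-shift of an acyl group between the two oxygens of an enol ester of a 1,3-dicarbonyl compound each time.

In both the isobutyl member and the trifluoroacetyl member, C4 is bonded to C1 and to C8, C8 carries a methyl group, and C5 is the carbonyl carbon of an acetyl group. The left-hand side of each reaction is an enol ester with the acetyl group on O7, bearing a ketone at C8 whose carbonyl oxygen is O2. The right-hand side is a second enol ester, with the acetyl group on O2, and C1 and O7 now make up an aldehyde group. The right-hand side has a bond that the left-hand side lacks: O2-C5 forms. O7-C5 breaks. C1-O7 rises to a double bond, and C8-C4 rises to a double bond. O2-C8 drops to a single bond, and C4-C1 drops to a single bond. One group on C4 tells the two members apart. In the isobutyl member it is an isobutyl group, joined to C4 through its methylene carbon. In the trifluoroacetyl member it is a trifluoroacetyl group, joined to C4 through its carbonyl carbon, with three fluorine atoms on the neighbouring carbon. On both sides of each reaction the group stands on C4, an atom whose bonds to C1 and C8 change. Neither O2-C5 nor O7-C5 touches C4: C8 stands between C4 and O2, and C1 stands between C4 and O7.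

The structures of reactants and products were optimised once, at B3LYP-D3(BJ)/def2-SVP, and both levels use them; only the level changes; the reaction energies stay electronic and in the gas phase; two reaction energies within 1.0 kcal/mol of each other are too close to call; otherwise the more negative one is named as the lower; for both members the reaction energy is taken between the reactant and the product, each at its lowest located minimum, right-hand side less left-hand side.

For the reaction energy at B3LYP-D3(BJ)/def2-SVP the calculation returns 3.1 kcal/mol for the isobutyl member and 0.6 kcal/mol for the trifluoroacetyl member; the trifluoroacetyl member's reaction energy is the lower of the two, by 2.5 kcal/mol.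

At B3LYP-D3(BJ)/def2-TZVP the isobutyl member shows a reaction energy of 4.1 kcal/mol, the trifluoroacetyl member one of 2.2 kcal/mol; the two differ by 1.9 kcal/mol, with the trifluoroacetyl member the lower.

The difference, the trifluoroacetyl member's reaction energy less the isobutyl member's, is itself a reaction energy: that of a formal exchange, the trifluoroacetyl member's reaction run forwards and the isobutyl member's run backwards.

On going from B3LYP-D3(BJ)/def2-SVP to B3LYP-D3(BJ)/def2-TZVP the reaction energy of the isobutyl member shifts by +1.0 kcal/mol, the one of the trifluoroacetyl member by +1.6 kcal/mol; the difference reads -2.5 kcal/mol at B3LYP-D3(BJ)/def2-SVP and -1.9 kcal/mol at B3LYP-D3(BJ)/def2-TZVP and so changes by 0.6 kcal/mol.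

The count for this class covers 309 pairs built from 233 reactions: this change of level shifts a reaction energy by 0.4 kcal/mol and the difference within a pair by 0.2 kcal/mol, median sizes; in eight pairs out of ten the difference changes by at most 1.0 kcal/mol; of 83 pairs with a lower member at B3LYP-D3(BJ)/def2-SVP, that member is still the lower at B3LYP-D3(BJ)/def2-TZVP in 58, the other one in none, and the call is too close in 25; that count includes this pair.

In the case of one more pair from this class, the difference at B3LYP-D3(BJ)/def2-SVP serves as the estimate at B3LYP-D3(BJ)/def2-TZVP, to within 1.0 kcal/mol eight times out of ten; the ranking is kept in 58 of 83 ranked pairs; the 0.2 kcal/mol of a difference compares with 0.4 kcal/mol for a reaction energy on its own: at least double; the counts compare one setting with the other and give no verdict on either level.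

This pair's own difference changes by 0.6 kcal/mol between the two settings, within the rule's 1.0 kcal/mol; the trifluoroacetyl member stays the lower member, at B3LYP-D3(BJ)/def2-SVP and at B3LYP-D3(BJ)/def2-TZVP.

How often such an estimate holds was counted on some computed cases of the class; for further cases it may hold less often.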